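`N#Cc1cccc([N:5]=[N+:6]=[N-:3])c1.C[Se][CH:1]=[CH2:7]`

Student: Which number is the barrier of this step, when one saddle point can be quoted in so many ways?

Tutor: Start with the ring of five atoms in which the bonds change at the transition state: N5, N6 and N3 of the azide, with C1 and C7 of the alkene. The reaction as drawn is `N#Cc1cccc([N:5]=[N+:6]=[N-:3])c1.C[Se][CH:1]=[CH2:7]>>C[Se][C@H:1]1[N:3]=[N:6][N:5](c2cccc(C#N)c2)[CH2:7]1`. As drawn, from left to right, this step is a 1,3-dipolar cycloaddition of an azide to an alkene. Read the two sides atom by atom. N3 is the terminal nitrogen, and it ends up bonded to C1, the carbon that carries the selenium. N5 carries the benzene ring with its cyano group, and it ends up bonded to C7, the methylene end. Two new bonds form, N5-C7 and N3-C1, while C7-C1 drops to a single bond and N5-N6 drops to a single bond.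

How high does the saddle point of this step stand above the starting molecules? And what becomes of that height when a different kind of energy is counted? Each number you meet belongs to the same saddle point, and each one means something only with its kind of energy, zero, level and medium named.

Unless something else is named, barriers are counted from the separated molecules and given in electronic energy, in the gas phase, at ωB97M-V/def2-TZVP//B3LYP-D3(BJ)/def2-SVP. The bare electronic energy is the place to begin, and the calculation gives a 20.9 kcal/mol barrier at ωB97M-V/def2-TZVP//B3LYP-D3(BJ)/def2-SVP in the gas phase, in electronic energy, above the separated molecules. Zero-point energy is the next stop, where the step has a 21.8 kcal/mol barrier at ωB97M-V/def2-TZVP//B3LYP-D3(BJ)/def2-SVP in the gas phase, in electronic energy with zero-point energy, above the separated molecules. Enthalpy comes next, with a 21.5 kcal/mol barrier at ωB97M-V/def2-TZVP//B3LYP-D3(BJ)/def2-SVP in the gas phase, in enthalpy, above the separated molecules. The harmonic free energy then brings a 33.6 kcal/mol barrier at ωB97M-V/def2-TZVP//B3LYP-D3(BJ)/def2-SVP in the gas phase, in free energy (harmonic, 1 atm), above the separated molecules.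

The treatment of low modes after Grimme gives each vibration an entropy between that of a harmonic oscillator and that of a free rotor, the closer to the rotor the softer the vibration, while zero-point energy and enthalpy stay harmonic. With that treatment the step has a 35.2 kcal/mol barrier at ωB97M-V/def2-TZVP//B3LYP-D3(BJ)/def2-SVP in the gas phase, in free energy (low modes after Grimme, 1 atm), above the separated molecules.

What remains is the standard state: what does each free-energy barrier become when a concentration replaces a pressure as the reference? The harmonic treatment comes to a 31.8 kcal/mol barrier at ωB97M-V/def2-TZVP//B3LYP-D3(BJ)/def2-SVP in the gas phase, in free energy (harmonic, 1 M), above the separated molecules. The treatment of low modes comes to a 33.3 kcal/mol barrier at ωB97M-V/def2-TZVP//B3LYP-D3(BJ)/def2-SVP in the gas phase, in free energy (low modes after Grimme, 1 M), above the separated molecules.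

Where does the step lead? It ends at the closed ring of the product. The geometry level has a reaction energy of -21.4 kcal/mol at B3LYP-D3(BJ)/def2-SVP in the gas phase, in electronic energy, between the minima at the two ends of the path. The step has a reaction energy of -26.0 kcal/mol at ωB97M-V/def2-TZVP//B3LYP-D3(BJ)/def2-SVP in the gas phase, in electronic energy, between the minima at the two ends of the path.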